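I start with what hangs on the reacting atoms, as drawn: `COC(=O)C[C:2]#[N+:7][S-:4].c1coc([CH:1]=[CH2:6])c1>>COC(=O)C[C:2]1=[N:7][S:4][CH2:6][C@H:1]1c1ccco1`. The step drawn here, read from left to right, is a 1,3-dipolar cycloaddition of a nitrile sulfide to an alkene.

On the left stands `COC(=O)C[C:2]#[N+:7][S-:4]`, a methyl ester whose methylene carbon is bonded to C2. C2 is triply bonded to N7, and N7 carries S4 at the end of the chain. The drawing puts a positive charge on N7 and a negative charge on S4. The partner, `[CH2:6]=[CH:1]c1ccco1`, is a furan ring with a vinyl group on the ring carbon next to the oxygen. C1 is the vinyl carbon bonded to the furan ring and bears one hydrogen. C6 is the methylene end of the vinyl group, doubly bonded to C1.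

On the right stands a single molecule, `COC(=O)C[C:2]1=[N:7][S:4][CH2:6][C@H:1]1c1ccco1`, and it holds a five-membered ring. Two bonds form. C2-C1 is a new bond between the nitrile carbon and the vinyl carbon that bears the furan ring. S4-C6 is a new bond between the sulfur and the methylene end. No bond between two atoms is gone on the product side. C2-N7 drops to a double bond, and C1-C6 drops to a single bond. The drawn product has no formal charge on N7 or S4. C1 is drawn with a defined configuration and keeps its furan ring and its hydrogen as its other two substituents.

Both levels are run on one set of geometries, from B3LYP-D3(BJ)/def2-SVP; the comparison is of electronic energies in the gas phase; reaction energies are differences between the separate, relaxed molecules of the two sides. From B3LYP-D3(BJ)/def2-SVP to ωB97M-V/def2-TZVP this step's reaction energy goes from -43.4 kcal/mol to -52.0 kcal/mol: the reaction energy shifts by -8.6 kcal/mol. In this class, with 792 steps counted, the median shift is -7.6 kcal/mol and eight of ten fall between -9.4 kcal/mol and -6.3 kcal/mol; this step is among those counted and lies inside that span. With a further step of this class in hand, its reaction energy at B3LYP-D3(BJ)/def2-SVP less 7.6 kcal/mol stands for the one at ωB97M-V/def2-TZVP, with a margin of 1.8 kcal/mol, that span's farthest reach from its median; such a margin covers the move from one level to the other and says nothing of the error left at the second. For this step the rule yields -43.4 kcal/mol less 7.6 kcal/mol, that is -51.0 kcal/mol, where ωB97M-V/def2-TZVP gives -52.0 kcal/mol; the difference, 1.0 kcal/mol, is inside the margin.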